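Bonds to make and break, in `COC(=O)C[C:6]#[N+:4][S-:3].O=C[CH:9]=[CH2:2]>>COC(=O)C[C:6]1=[N:4][S:3][CH2:2][C@@H:9]1C=O`: C6-C9 forms, S3-C2 forms, and none breaks. The step drawn here, read from left to right, is a 1,3-dipolar cycloaddition of a nitrile sulfide to an alkene. On the left, the nitrile sulfide is a chain of three atoms, C6, N4 and S3, with a triple bond C6-N4, a formal plus charge on N4 and a formal minus charge on S3. C6 carries a methylene group, and that methylene carries the methyl ester. The alkene partner is acrolein: C2 is its methylene end, and C9 is its inner alkene carbon, bearing one hydrogen and the formyl group. On the right stands one neutral molecule, a five-membered ring of C6, N4, S3, C2 and C9, with three carbons, one nitrogen and one sulfur. The sulfur end of the dipole is bonded to the methylene end of the alkene, and C6 is bonded to the formyl-bearing carbon. C9-C2 drops to a single bond. C6-N4 stands as a double bond in the ring, and N4 and S3 carry no formal charge there. C9 is a stereocentre in the product, drawn with one configuration, and its four substituents are hydrogen, the formyl group, C6 and C2. Both levels are run on one set of geometries, from B3LYP-D3(BJ)/def2-SVP; all energies are electronic energies in the gas phase; reaction energies are differences between the separate, relaxed molecules of the two sides. This step's reaction energy is -36.5 kcal/mol at B3LYP/def2-SVP and -44.7 kcal/mol at B3LYP-D3(BJ)/def2-SVP, a shift of -8.2 kcal/mol. Over 792 counted steps of this class, the median shift is -10.1 kcal/mol, with eight of ten between -11.9 kcal/mol and -8.1 kcal/mol; this step, one of those counted, lies inside that span. With a further step of this class in hand, the reaction energy at B3LYP-D3(BJ)/def2-SVP is estimated as the one at B3LYP/def2-SVP less 10.1 kcal/mol; 2.0 kcal/mol is the margin, as far as that span reaches from the median; that margin is on the change of level alone. For this step the rule yields -36.5 kcal/mol less 10.1 kcal/mol, that is -46.6 kcal/mol; the value computed at B3LYP-D3(BJ)/def2-SVP is -44.7 kcal/mol, 1.9 kcal/mol away, inside the margin. This step's reaction energy is better taken from ωB97M-V/def2-TZVP, which on the same geometries gives -51.7 kcal/mol.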